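A: Start from the drawing, `N#CC[C:2](/[CH:6]=[CH:9]\[CH:7]=[CH2:4])=[O:8]`. C2 is a ketone carbon: it carries O8, a methylene group that bears the cyano group, and the chain carbon C6. The chain runs C6, C9, C7, C4, with C4 a terminal methylene end.
B: And the geometry drawn at the C9-C6 double bond puts C2 and C7 on the same side. What does the product `N#CC[C:2]1=[CH:6][CH:9]=[CH:7][CH2:4][O:8]1` ask of these atoms?
A: One new bond, C4-O8, forms, so a six-membered ring closes. C2-O8 drops to a single bond, C6-C2 rises to a double bond, C9-C6 drops to a single bond, C7-C9 rises to a double bond, and C4-C7 drops to a single bond. The cyano group and its methylene stay as drawn.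
B: Nothing breaks, then. How high is the saddle point, and from where do we count?
A: The convention comes ahead of any number: unless something else is named, an energy here is an electronic energy at B3LYP-D3(BJ)/def2-SVP in the gas phase, and a barrier is counted from the reactant at its lowest located minimum. The saddle point and the minima on both sides were optimised at B3LYP-D3(BJ)/def2-SVP, and the ring closure has a 21.5 kcal/mol barrier in electronic energy above the reactant at its lowest located minimum at B3LYP-D3(BJ)/def2-SVP in the gas phase.
B: And the balance between open chain and ring?
A: For that the calculation gives a reaction energy of 0.1 kcal/mol in electronic energy between the separate, relaxed molecules of the two sides at B3LYP-D3(BJ)/def2-SVP in the gas phase.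
B: What do single points at another level make of the same structures?
A: The single points yield a 20.0 kcal/mol barrier in electronic energy above the reactant at its lowest located minimum at PBE0-D3(BJ)/def2-TZVP//B3LYP-D3(BJ)/def2-SVP in the gas phase.
B: As a shift?
A: Going from B3LYP-D3(BJ)/def2-SVP to PBE0-D3(BJ)/def2-TZVP//B3LYP-D3(BJ)/def2-SVP, in electronic energy in the gas phase, lowers the barrier, counted from the reactant at its lowest located minimum, by 1.5 kcal/mol. The ring closure comes with a reaction energy of -3.4 kcal/mol in electronic energy between the separate, relaxed molecules of the two sides at PBE0-D3(BJ)/def2-TZVP//B3LYP-D3(BJ)/def2-SVP in the gas phase.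
B: And the remaining level?
A: There the computed value is a 23.2 kcal/mol barrier in electronic energy above the reactant at its lowest located minimum at ωB97X-D/6-311+G(d,p)//B3LYP-D3(BJ)/def2-SVP in the gas phase, beside a reaction energy of -0.9 kcal/mol in electronic energy between the separate, relaxed molecules of the two sides at ωB97X-D/6-311+G(d,p)//B3LYP-D3(BJ)/def2-SVP in the gas phase.
B: Against the geometry's own level?
A: Going from B3LYP-D3(BJ)/def2-SVP to ωB97X-D/6-311+G(d,p)//B3LYP-D3(BJ)/def2-SVP, in electronic energy in the gas phase, raises the barrier, counted from the reactant at its lowest located minimum, by 1.6 kcal/mol.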